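Consider the step `CC(=O)[C:7]#[N+:8][S-:2].C/[CH:9]=[N:3]/c1ccccc1>>CC(=O)[C:7]1=[N:8][S:2][N:3](c2ccccc2)[C@@H:9]1C`. In `CC(=O)[C:7]#[N+:8][S-:2]`, C7 carries an acetyl group and is triply bonded to N8, which bears a formal positive charge; N8 is joined to S2, which bears a formal negative charge. In `C/[CH:9]=[N:3]/c1ccccc1`, C9 carries a methyl group and a hydrogen, and N3, doubly bonded to C9, carries a phenyl group. C7-C9 forms between the carbon that bears the acetyl group and the carbon that bears the methyl group. S2-N3 forms between the sulfur and the nitrogen that bears the phenyl group. C9-N3 drops to a single bond, and C7-N8 is drawn double in the product. The product holds a five-membered ring. As drawn, from left to right, this step is a 1,3-dipolar cycloaddition of a nitrile sulfide to an imine. This way round is one of two ways in which these two partners could add; calculation alone does not settle which way such partners take in an experiment.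

How high is the barrier of this step? What becomes of that number from one kind of energy to the next, and what becomes of it when the starting point of the count moves? In this account, energies are given in electronic energy at ωB97M-V/def2-TZVP//B3LYP-D3(BJ)/def2-SVP in the gas phase and a barrier is counted from the separated molecules, unless something else is named. The step has a barrier of 12.5 kcal/mol in electronic energy above the separated molecules at ωB97M-V/def2-TZVP//B3LYP-D3(BJ)/def2-SVP in the gas phase.

The kinds of energy come in turn. The zero-point term brings a barrier of 13.3 kcal/mol in electronic energy with zero-point energy above the separated molecules at ωB97M-V/def2-TZVP//B3LYP-D3(BJ)/def2-SVP in the gas phase. At B3LYP-D3(BJ)/def2-SVP in the gas phase, electronic energy with zero-point energy in place of electronic energy moves the barrier, counted from the separated molecules, by 0.8 kcal/mol: the two values count as about the same. The enthalpy of activation is the enthalpy of the transition state minus that of the reactants. For this step the calculation places it at a barrier of 13.0 kcal/mol in enthalpy above the separated molecules at ωB97M-V/def2-TZVP//B3LYP-D3(BJ)/def2-SVP in the gas phase. At B3LYP-D3(BJ)/def2-SVP in the gas phase, enthalpy in place of electronic energy moves the barrier, counted from the separated molecules, by 0.5 kcal/mol: the two values count as about the same. The next kind brings a barrier of 26.2 kcal/mol in free energy (harmonic, 1 atm) above the separated molecules at ωB97M-V/def2-TZVP//B3LYP-D3(BJ)/def2-SVP in the gas phase. At B3LYP-D3(BJ)/def2-SVP in the gas phase, free energy (harmonic, 1 atm) in place of electronic energy raises the barrier, counted from the separated molecules, by 13.7 kcal/mol. The treatment of the low modes brings a barrier of 27.4 kcal/mol in free energy (low modes after Grimme, 1 atm) above the separated molecules at ωB97M-V/def2-TZVP//B3LYP-D3(BJ)/def2-SVP in the gas phase. A change of standard state brings a barrier of 24.3 kcal/mol in free energy (harmonic, 1 M) above the separated molecules at ωB97M-V/def2-TZVP//B3LYP-D3(BJ)/def2-SVP in the gas phase. With the same change, the low-mode treatment brings a barrier of 25.5 kcal/mol in free energy (low modes after Grimme, 1 M) above the separated molecules at ωB97M-V/def2-TZVP//B3LYP-D3(BJ)/def2-SVP in the gas phase.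

From where is the barrier counted? The two partners also form a complex, a minimum at the reactant end of the path, and this minimum serves as a second zero. Counted from there, the step has a barrier of 21.3 kcal/mol in electronic energy above the complex of the two partners at ωB97M-V/def2-TZVP//B3LYP-D3(BJ)/def2-SVP in the gas phase. The same zero serves for the low-mode treatment, with a barrier of 22.6 kcal/mol in free energy (low modes after Grimme, 1 atm) above the complex of the two partners at ωB97M-V/def2-TZVP//B3LYP-D3(BJ)/def2-SVP in the gas phase. Counted from the complex of the two partners the barrier in electronic energy at B3LYP-D3(BJ)/def2-SVP in the gas phase is 10.9 kcal/mol higher than counted from the separated molecules. Keep basis-set superposition in mind: with a double-zeta basis, partners that sit close use each other's basis functions, so the complex and the saddle point both come out a few kcal/mol too low relative to the separated molecules.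

The path ends at the ring. The step has a -32.6 kcal/mol reaction energy in electronic energy between the minima at the two ends of the path at ωB97M-V/def2-TZVP//B3LYP-D3(BJ)/def2-SVP in the gas phase. The geometry level gives a -20.7 kcal/mol reaction energy in electronic energy between the minima at the two ends of the path at B3LYP-D3(BJ)/def2-SVP in the gas phase.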